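`CO[B:9](OC)[CH2:7][CH:8]=[CH2:1].C=C[CH:6]=[O:3]`

The reacting atoms form a ring of six, a chair at the saddle point, made up of B9, C7, C8, C1, C6 and O3, and the reaction as drawn contains all of them: `CO[B:9](OC)[CH2:7][CH:8]=[CH2:1].C=C[CH:6]=[O:3]>>C=C[C@@H:6]([CH2:1][CH:8]=[CH2:7])[O:3][B:9](OC)OC`.

The step drawn here, read from left to right, is an allylboration of an aldehyde.

The left side holds two molecules. One is a boronic ester: B9 carries two methoxy groups and is joined through C7 to an allyl chain, whose double bond is drawn between C8 and C1. The other is propenal, in which the aldehyde carbon C6 is double-bonded to O3 and bears a vinyl group. The right side holds one molecule, a borate ester in which B9 bears three oxygens: O3 and those of the two methoxy groups. C6 is a stereocentre on this side, drawn with one configuration, and it bears O3, the vinyl group and the allyl chain.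

Two bonds are new on the product side: C1-C6 forms between the alkene end of the allyl chain and the aldehyde carbon, and B9-O3 forms between boron and the aldehyde oxygen. One bond is gone: C7-B9 breaks. C8-C7 rises to a double bond, C1-C8 drops to a single bond, and O3-C6 drops to a single bond. The allyl chain is joined to boron at C7 on the left and to C6 at C1 on the right, with C7 as the methylene end of its double bond.

Energies, geometries and harmonic frequencies alike come from B3LYP-D3(BJ)/def2-SVP, gas phase; in this class two molecules become one; the two reaction energies told here are taken between the separate, relaxed molecules of the two sides, as the product side's energy less the reactant side's. This step's reaction energy: -41.9 kcal/mol in electronic energy, -38.5 kcal/mol with zero-point energy; the correction is +3.4 kcal/mol. Every vibration keeps some energy even at absolute zero, its zero-point energy; where two molecules join, part of their translation and rotation turns into new vibrations, which add to the product side's zero-point energy. Across all classes, over 22,029 computed steps in which two molecules become one (none larger than 28 non-hydrogen atoms), around a median of +4.5 kcal/mol, four in five of the corrections lie from +3.4 kcal/mol to +5.6 kcal/mol; for a step whose class is not counted, that gives: electronic reaction energy plus 4.5 kcal/mol, margin 1.1 kcal/mol. That count is mostly of cycloadditions, though, and a whole class of any kind can lie outside its margin. Narrowed to this class (98 counted steps) the median correction is +4.0 kcal/mol and four in five fall between +3.3 kcal/mol and +4.6 kcal/mol; the step told here stands inside that range. The class's rule gives a further step's reaction energy with zero-point energy as its electronic reaction energy plus 4.0 kcal/mol, give or take 0.7 kcal/mol (how far that range reaches from its median); both margins are on the correction between the two kinds of energy, neither on the level's own error. Worked on this step, the rule by the count of molecules gives -37.4 kcal/mol; computed: -38.5 kcal/mol; 1.1 kcal/mol apart, inside the count's margin of 1.1 kcal/mol. The class's rule on this step: -41.9 kcal/mol plus 4.0 kcal/mol gives -37.9 kcal/mol, 0.6 kcal/mol from the computed -38.5 kcal/mol, inside the class's margin of 0.7 kcal/mol; here the class's rule comes nearer.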